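`C[N:2]=[N+:4]=[N-:5].CC/[CH:9]=[CH:3]/C=O>>CC[C@@H:9]1[N:5]=[N:4][N:2](C)[C@H:3]1C=O`

`N#CC[N:2]=[N+:4]=[N-:5].CC/[CH:9]=[CH:3]/C=O>>CC[C@@H:9]1[N:5]=[N:4][N:2](CC#N)[C@H:3]1C=O`

Read from left to right, both reactions drawn here are of one class: each is a 1,3-dipolar cycloaddition of an azide to an alkene.

In both reactions the alkene partner is one and the same molecule, an unsaturated aldehyde of five carbon atoms whose double bond C3-C9 is drawn trans. C3 carries the aldehyde group and C9 carries an ethyl group. Both azides also share the chain of nitrogen atoms N2, N4 and N5, in which N4 bears the formal positive charge and N5 the formal negative charge. In the methyl member and the cyanomethyl member alike, two bonds form, N2-C3 and N5-C9, and none breaks. C3-C9 drops to a single bond, and N2-N4 drops to a single bond. The one group that is changed stands on N2, an atom that gains a bond to C3. The methyl member has a methyl group there. The cyanomethyl member has a methylene carbon there, and the cyano group stands on that carbon, next to N2. Each product is a triazoline, a ring of the five atoms C3, N2, N4, N5 and C9 with the double bond N4-N5. The group on N2 stays in place, as do the aldehyde group on C3 and the ethyl group on C9.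

Gaps of 1.0 kcal/mol or less are left uncalled; all barriers here come from one level, B3LYP-D3(BJ)/def2-SVP, in the gas phase; each structure is optimised at B3LYP-D3(BJ)/def2-SVP, and the harmonic frequencies are computed on it at the same level; the two barriers have the same kind of zero: the separated molecules; for the free energies every molecule counts as an ideal gas at 1 atm and 298.15 K; two freely moving molecules have become one body at the saddle point, which trades translation and rotation for vibration, and the free energy counts this trade where the electronic energy does not. The barriers in electronic energy are 13.2 kcal/mol for the methyl member and 12.1 kcal/mol for the cyanomethyl member; the gap is 1.1 kcal/mol, and the lower barrier is the cyanomethyl member's. In free energy the barrier is 27.0 kcal/mol for the methyl member and 26.2 kcal/mol for the cyanomethyl member; with 0.8 kcal/mol between the two, the barriers are too close to call. The barriers move by +13.8 kcal/mol for the methyl member and by +14.1 kcal/mol for the cyanomethyl member between electronic energy and free energy; with its sign, as the cyanomethyl member's barrier less the methyl member's, the gap reads -1.1 kcal/mol and then -0.8 kcal/mol: a move of 0.3 kcal/mol. Over 490 counted pairs, made of 505 reactions of this class, a gap moves by 0.5 kcal/mol in the median where a barrier moves by 13.8 kcal/mol (sizes alone), and by 1.0 kcal/mol or less in eight pairs of ten; of the 278 pairs whose gap is called in electronic energy, the order in free energy is the same in 222, the reverse in none and too close to call in 56; this pair is one of those counted. For a further pair of this class, the gap in electronic energy carries over to free energy as it is, within 1.0 kcal/mol in eight cases of ten; against a gap's 0.5 kcal/mol, a barrier's own median move is 13.8 kcal/mol: twice as much or more; none of these numbers says how accurate the harmonic treatment is. Worked on this pair: a move of 0.3 kcal/mol, within the allowance of 1.0 kcal/mol; the cyanomethyl member has the lower barrier in electronic energy; in free energy the two are too close to call.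

How often such an estimate holds was counted on some computed cases of the class; for further cases it may hold less often.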